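`[CH2:9]=[CH:2][CH:4]=[CH2:7].C[N:8]=[O:3]>>C[N:8]1[CH2:9][CH:2]=[CH:4][CH2:7][O:3]1`

`C1CC1/[CH:7]=[CH:4]/[CH:2]=[CH2:9].C[N:8]=[O:3]>>C[N:8]1[CH2:9][CH:2]=[CH:4][C@@H:7](C2CC2)[O:3]1`

Each of the two reactions drawn here, read from left to right, is a hetero-Diels-Alder reaction of a diene with a heterodienophile.

Both reactions share one heterodienophile, nitrosomethane, whose nitrogen N8 bears a methyl group and is doubly bonded to oxygen O3. Both also share a conjugated four-carbon chain, with double bonds C9-C2 and C4-C7 joined through the single bond C2-C4. In the hydrogen member and the cyclopropyl member alike, C9-N8 forms at one end of the chain and C7-O3 forms at the other. No atom leaves, and the drawing shows no bond broken outright. C9-C2 drops to a single bond, C4-C7 drops to a single bond, N8-O3 drops to a single bond, and C2-C4 rises to a double bond. The one group that differs stands on C7, itself a reacting atom that gains the bond to O3. In the hydrogen member this group is a hydrogen atom, and the diene is butadiene. In the cyclopropyl member it is a cyclopropyl group, which replaces one of the two hydrogen atoms on that carbon. Each product is a six-membered ring of N8, C9, C2, C4, C7 and O3, with the methyl group still on N8. In the product of the cyclopropyl member, C7 is a stereocentre, drawn as one configuration, and carries the three-membered ring outside the new ring.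

Two barriers that lie 1.0 kcal/mol or less apart count as too close to call; no structure is optimised anew in the solvent model: the geometries are the gas-phase ones; for either member a barrier is the height above the separated molecules; the barriers are given in electronic energy, all of them at B3LYP-D3(BJ)/def2-SVP.

The barriers in the gas phase are 4.5 kcal/mol for the hydrogen member and 2.8 kcal/mol for the cyclopropyl member; between the two lies a gap of 1.7 kcal/mol, the cyclopropyl member being the lower.

In a conductor-like polarizable continuum model of toluene, the hydrogen member has a barrier of 5.2 kcal/mol and the cyclopropyl member one of 3.6 kcal/mol; the gap is 1.6 kcal/mol, and the lower barrier is the cyclopropyl member's.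

Between the gas phase and the conductor-like model of toluene the two barriers move by +0.7 kcal/mol (the hydrogen member) and +0.8 kcal/mol (the cyclopropyl member); the cyclopropyl member's barrier less the hydrogen member's makes a gap of -1.7 kcal/mol before the change and of -1.6 kcal/mol after, a move of 0.1 kcal/mol.

Taking the counted pairs of the class together, 507 pairs of 515 reactions, a single barrier moves by a median of 0.5 kcal/mol, the gap of a pair by a median of 0.3 kcal/mol, signs left aside; eight of ten gaps stay within 0.7 kcal/mol; among the 355 pairs with a called gap in the gas phase the order is the same in the conductor-like model of toluene for 337, the other way round for none and too close to call for 18; the count takes in this pair too.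

With a further pair of the class in view, the estimate of the gap in the conductor-like model of toluene is the gap in the gas phase, to within 0.7 kcal/mol in eight cases of ten; the barriers themselves move somewhat further: 0.5 kcal/mol in the median against 0.3 kcal/mol, less than twice as far; these numbers leave aside how near the continuum model comes to the truth.

This pair's gap moves by 0.1 kcal/mol, within the allowance of 0.7 kcal/mol; the cyclopropyl member has the lower barrier in the gas phase and in the conductor-like model of toluene alike: the order holds.

How often such an estimate holds was counted on some computed cases of the class; for further cases it may hold less often.

With the geometries unchanged, a better level, ωB97M-V/def2-TZVP, gives gas-phase barriers of 13.8 kcal/mol for the hydrogen member and 12.3 kcal/mol for the cyclopropyl member.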